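`C[C@@H:1]1[CH2:3][C:7](=O)[N:4]1C`

The drawing puts a methyl group on C1, a second methyl group on N4, a carbonyl oxygen on C7 and two hydrogens on C3, in `C[C@@H:1]1[CH2:3][C:7](=O)[N:4]1C>>C[CH:1]=[CH2:3].C[N:4]=[C:7]=O`.

As drawn, from left to right, this step is a [2+2] cycloreversion of a beta-lactam to an alkene and an isocyanate.

What are the molecules on each side? The beta-lactam `C[C@@H:1]1[CH2:3][C:7](=O)[N:4]1C` is a four-membered ring of C1, C3, C7 and N4, with C1 as its one stereocentre. The product side holds two separate molecules: the alkene `C=CC`, which is propene, and the isocyanate `CN=C=O`, which is methyl isocyanate.

Which bonds are gone? C3-C7 breaks, and C1-N4 breaks. The ring is open, and the atoms are divided between the two products: C1 and C3 in the alkene, N4 and C7 in the isocyanate.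

What is new on the product side? No atom pair is bonded there that was unbonded in the ring. C3-C1 rises to a double bond, with C3 as the methylene end of the alkene. N4-C7 rises to a double bond, with C7 as the central carbon of the isocyanate. The alkene has no stereocentre.

Energies, geometries and harmonic frequencies alike come from B3LYP-D3(BJ)/def2-SVP, gas phase; each reaction energy is the difference between the separate, relaxed molecules of the two sides: what the product side has, less what the reactant side has; in this class one molecule becomes two; 298.15 K, every species an ideal gas at 1 atm.

In electronic energy the reaction energy is 19.7 kcal/mol, in free energy 2.6 kcal/mol: this step's correction comes to -17.1 kcal/mol.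

-14.4 kcal/mol is the entropy term by itself: splitting one molecule into two trades vibration for translation and rotation; the remaining -2.7 kcal/mol of the correction comes from zero-point energy and thermal enthalpy.

Leaving the class aside and counting all 8,144 computed steps in which one molecule becomes two, none larger than 24 non-hydrogen atoms, the median of the corrections is -15.1 kcal/mol and four in five fall between -17.1 kcal/mol and -13.3 kcal/mol; without a class to go by, the estimate is the electronic reaction energy less 15.1 kcal/mol, give or take 2.0 kcal/mol. That margin comes from the steps counted, most of which lose a small molecule, and does not hold for every class: many steps that split a molecule take off about 18 kcal/mol.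

Within the class, over 46 counted steps, the correction has its median at -16.8 kcal/mol; -17.9 kcal/mol to -16.2 kcal/mol holds four of five; the step told here stands inside that range.

The finer rule puts the reaction energy in free energy of a further step of the class at its electronic reaction energy less 16.8 kcal/mol, margin 1.1 kcal/mol (how far that range reaches from its median); a margin here is on the correction alone, not on the reaction energy's own accuracy.

This step by the coarser rule: 4.6 kcal/mol, against 2.6 kcal/mol from the calculation, a gap of 2.0 kcal/mol, inside that rule's margin of 2.0 kcal/mol.

With the class's median instead, 19.7 kcal/mol less 16.8 kcal/mol makes 2.9 kcal/mol, 0.3 kcal/mol away from the computed 2.6 kcal/mol, inside the class's margin of 1.1 kcal/mol; of the two the class's rule lands nearer.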